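`C[C:1](=O)[O:6]/[CH:4]=[CH:3]\[C:2](c1ccncc1)=[O:9]>>C[C:1](=O)[O:9]/[C:2](c1ccncc1)=[CH:3]\[CH:4]=[O:6]`

`CC[C:2](=[O:9])/[CH:3]=[CH:4]\[O:6][C:1](C)=O>>CC/[C:2]([O:9][C:1](C)=O)=[CH:3]/[CH:4]=[O:6]`

Taken from left to right as drawn, the one reaction is a 1,5-shift of an acyl group between the two oxygens of an enol ester of a 1,3-dicarbonyl compound and so is the other.

The single change between the two structures is the group on C2: a 4-pyridyl ring in the 4-pyridyl member, an ethyl group in the ethyl member. On the left-hand side of each reaction stands an enol ester that also holds a ketone. C2 is the ketone carbon, double-bonded to O9 and joined to C3; a double bond links C3 to C4, and C4 carries O6, which bears the acetyl group through C1. On the right-hand side stands an enol ester that also holds an aldehyde: the acetyl group is on O9, and C4 is the aldehyde carbon. In both members the right-hand side has the new bond O9-C1, and O6-C1 is lost. C2-C3 rises to a double bond, and so does C4-O6; O9-C2 drops to a single bond, and so does C3-C4. The varied group is bonded to C2 on each side, an atom whose bonds change. On the left-hand side C2 is the ketone carbon; on the right-hand side it is an alkene carbon bearing the ester oxygen O9. O9 and C3 are next to C2, while C1, C4 and O6 lie further off.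

Only the medium changes; the reaction energies stay electronic and at B3LYP-D3(BJ)/def2-SVP; structures are not part of the comparison: reactants and products are the gas-phase ones in both media; lower means further towards the negative; at 1.0 kcal/mol or less apart, two reaction energies are too close to call; either member's reaction energy is a difference between the reactant and the product, each at its lowest located minimum: right-hand side less left-hand side.

In the gas phase the 4-pyridyl member shows a reaction energy of 1.2 kcal/mol, the ethyl member one of 2.8 kcal/mol: the 4-pyridyl member is lower in reaction energy by 1.6 kcal/mol.

The 4-pyridyl member's reaction energy in a conductor-like polarizable continuum model of toluene amounts to 1.6 kcal/mol, the ethyl member's to 3.3 kcal/mol; the 4-pyridyl member's reaction energy is the lower of the two, by 1.7 kcal/mol.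

The ethyl member's reaction energy less the 4-pyridyl member's equals the energy of an exchange on paper, in which the ethyl member's reaction runs forwards and the 4-pyridyl member's backwards.

As the medium changes, the 4-pyridyl member's reaction energy shifts by +0.4 kcal/mol, the ethyl member's by +0.5 kcal/mol; the difference was +1.6 kcal/mol and becomes +1.7 kcal/mol: a change of 0.1 kcal/mol.

For 292 pairs from 222 reactions of the class, a reaction energy shifts by 0.1 kcal/mol in the median, a difference by 0.2 kcal/mol (sizes only); eight in ten differences change by 0.4 kcal/mol at most; ranking is possible in the gas phase for 76 pairs: in the conductor-like model of toluene the ranking comes out the same in 63, opposite in none, too close to call in 13; this pair is part of that count.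

If a further pair from the class is to be judged, estimate the difference in the conductor-like model of toluene by the one in the gas phase; eight times out of ten the two lie within 0.4 kcal/mol; of the 76 ranked pairs the ranking survives in 63; single reaction energies are shifted no more than differences in this class: 0.1 kcal/mol against 0.2 kcal/mol in the median; the 0.4 kcal/mol reflects how the differences scatter, not how accurate the continuum model is.

The rule, applied to this pair, misses by 0.1 kcal/mol, within the 0.4 kcal/mol allowed; in the gas phase as in the conductor-like model of toluene, the lower reaction energy belongs to the 4-pyridyl member.

How often such an estimate holds was counted on some computed cases of the class; for further cases it may hold less often.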